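Here is what we have on the board: `Cc1ccc([C:5](=[O:6])/[CH:3]=[C:8](/C(F)(F)F)[O:7][SiH3:9])cc1>>Cc1ccc(/[C:5]([O:6][SiH3:9])=[CH:3]/[C:8](C(F)(F)F)=[O:7])cc1`. On the left, C5 carries the methyl-substituted benzene ring and is double-bonded to O6. C3 bears one hydrogen and joins C5 to C8. C8 carries the trifluoromethyl group and O7, and the silyl group with Si9 sits on O7. O6, C5, C3, C8 and O7 form a chain of five atoms. On the right, Si9 sits on O6 and C8 is double-bonded to O7. The step drawn here, read from left to right, is a 1,5-shift of a silyl group between the two oxygens of a silyl enol ether of a 1,3-dicarbonyl compound. Reading the drawing, O6-Si9 forms and O7-Si9 breaks. C5-C3 rises to a double bond, C8-O7 rises to a double bond, O6-C5 drops to a single bond and C3-C8 drops to a single bond.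

From these structures one would expect Si9 to be bound to both O6 and O7 at once as it moves along the chain. The forecaster reasoned that silicon would tolerate a pentacoordinate arrangement, so the path should run in a single concerted stage. The forecaster thought the cyclic arrangement would stay close to symmetric, so the transition state should be central. The forecaster argued that silicon would build coordination before releasing a ligand, so O6-Si9 should change before O7-Si9. The forecaster judged that the pre-organised chain should govern the height of the barrier, and it guessed a figure for that height.

Now we walk the path from the reactant end. What follows is electronic energy at B3LYP-D3(BJ)/def2-SVP in the gas phase wherever nothing else is named, with each barrier counted from the minimum at the reactant end of the path. Bond orders are Wiberg bond orders in the IAO basis.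

Where does the transition state lie? The transition state lies at 52% of the stretch of the path in which the bonds change. On its place, the blind forecast that the transition state would be central holds: judged by how far the bond changes have come, the transition state is central.

We look at Si9 and its two oxygens, O6 and O7: at 50% of the stretch of the path in which the bonds change the electronic energy at B3LYP-D3(BJ)/def2-SVP in the gas phase is 5.7 kcal/mol above the minimum at the reactant end of the path, with O6-Si9 at 1.92 Å (bond order 0.45), O7-Si9 at 1.89 Å (0.49). We take the height of the barrier from the calculation, which gives a 5.8 kcal/mol barrier in electronic energy above the minimum at the reactant end of the path at B3LYP-D3(BJ)/def2-SVP in the gas phase, beside a 6.3 kcal/mol barrier in electronic energy above the minimum at the reactant end of the path at ωB97M-V/def2-TZVP//B3LYP-D3(BJ)/def2-SVP in the gas phase. On the height, the blind forecast of 18.0 kcal/mol for the barrier in electronic energy above the minimum at the reactant end of the path at B3LYP-D3(BJ)/def2-SVP in the gas phase lies 12.2 kcal/mol over the calculated value.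

Do O6-Si9 and O7-Si9 change together or one after the other? O6-Si9 reaches half of its change at 45% of the stretch of the path in which the bonds change, and O7-Si9 reaches half of its change at 60% of that stretch. The blind forecast that O6-Si9 would change before O7-Si9 along the path has the numbers leaning in its favour: they put O6-Si9 ahead, though not by enough on every measure for a firm call.

How does the path run as a whole? The forecast that the path would run in one stage holds: along the path the bonds change in one stage.

Then we come back to O6-Si9 and O7-Si9: at 98% of the stretch of the path in which the bonds change the electronic energy at B3LYP-D3(BJ)/def2-SVP in the gas phase is 1.0 kcal/mol above the minimum at the reactant end of the path, with O6-Si9 at 1.74 Å (bond order 0.67), O7-Si9 at 2.34 Å (0.17). The step as a whole carries a 0.7 kcal/mol reaction energy in electronic energy between the minima at the two ends of the path at B3LYP-D3(BJ)/def2-SVP in the gas phase.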